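Exam question: for the step below, describe what changes along the path from the reactant end to the product end, and state where the transition state lies and how high the barrier is.

The answer starts at the reactant end, with two separate molecules, the azide `COCN=[N+]=[N-]` and the alkene `C=C(C)C1CC1`. The step as drawn is `COC[N:4]=[N+:3]=[N-:9].C[C:8](C1CC1)=[CH2:1]>>COC[N:4]1[N:3]=[N:9][C@:8](C)(C2CC2)[CH2:1]1`.

As drawn, from left to right, this step is a 1,3-dipolar cycloaddition of an azide to an alkene.

In the azide, N4 carries the methoxymethyl group and is bonded to N3, the central atom of the chain of three nitrogens, and N3 is bonded to the terminal atom N9. As drawn, N3 bears the formal positive charge and N9 the formal negative charge. In the alkene, C1 is the methylene end of the double bond C1-C8, and C8 carries a methyl group and a cyclopropyl ring. Comparing the two sides of the drawing, two bonds form: N4-C1 joins the substituted end of the azide to the methylene end of the alkene, and N9-C8 joins the terminal nitrogen to the substituted carbon. N4-N3 drops to a single bond, and C1-C8 drops to a single bond. The drawn product `COC[N:4]1[CH2:1][C@@:8](C)(C2CC2)[N:9]=[N:3]1` holds a ring of five atoms: N4, N3, N9, C8 and C1.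

What is open is where the transition state lies, how high the barrier stands, and how far the two forming bonds have come there.

In this answer, energies are given in electronic energy at B3LYP-D3(BJ)/def2-SVP in the gas phase and a barrier is counted from the complex of the two partners, unless something else is named. Further, by bond order is meant the Wiberg bond order in the IAO basis, by charge the IAO charge.

Take N4-C1 and N9-C8, the two bonds that form: 3% of the way along the stretch of the path in which the bonds change, the electronic energy at B3LYP-D3(BJ)/def2-SVP in the gas phase lies 10.9 kcal/mol above the complex of the two partners; N4-C1 measures 2.51 Å (bond order 0.06), N9-C8 measures 2.62 Å (0.05).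

Where does the transition state lie? The transition state comes at 44% of the stretch of the path in which the bonds change.

What do N4-C1 and N9-C8 measure there? 44% of the way along the stretch of the path in which the bonds change, the electronic energy at B3LYP-D3(BJ)/def2-SVP in the gas phase lies 20.0 kcal/mol above the complex of the two partners; N4-C1 measures 2.14 Å (bond order 0.34), N9-C8 measures 2.16 Å (0.34).

How high is the barrier to forming N4-C1 and N9-C8? The calculation gives a barrier of 20.0 kcal/mol above the complex of the two partners, in electronic energy at B3LYP-D3(BJ)/def2-SVP in the gas phase. Next to it stands a barrier of 25.2 kcal/mol above the complex of the two partners, in electronic energy at ωB97M-V/def2-TZVP//B3LYP-D3(BJ)/def2-SVP in the gas phase.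

How far have N4-C1 and N9-C8 come at the transition state? At the transition state the two forming bonds stand, on average, at 35% of their change in bond order; under 40% counts as early and over 60% as late, so it is early; the per cent of the stretch measures something else, the place on the way. The path has a single stage.

Turn again to N4-C1 and N9-C8: 99% of the way along the stretch of the path in which the bonds change, the electronic energy at B3LYP-D3(BJ)/def2-SVP in the gas phase lies 11.8 kcal/mol below the complex of the two partners; N4-C1 measures 1.56 Å (bond order 0.92), N9-C8 measures 1.60 Å (0.90).

At 99% of that stretch the path is not yet at its end: the energy there lies 9.9 kcal/mol above the minimum at the product end of the path. The step has a reaction energy of -21.7 kcal/mol between the minima at the two ends of the path, in electronic energy at B3LYP-D3(BJ)/def2-SVP in the gas phase.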